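Start with what the drawings settle. One reaction is `C[C:9]#[N+:7][CH2-:5].C[C:3]#[C:2]c1c(F)c(F)c(F)c(F)c1F>>C[C:9]1=[N:7][CH2:5][C:2](c2c(F)c(F)c(F)c(F)c2F)=[C:3]1C`; the other is `C[C:9]#[N+:7][CH2-:5].C[C:3]#[C:2]CC#N>>C[C:9]1=[N:7][CH2:5][C:2](CC#N)=[C:3]1C`. Both begin from `[CH2-:5][N+:7]#[C:9]C`, whose methylene end is C5. In both, C9-C3 and C5-C2 form, and the product holds a five-membered ring. C3 carries a methyl group in each member. C2 carries the group that was changed, so that group sits directly on an atom that gains a bond. In the pentafluorophenyl member the ring is joined straight to C2; in the cyanomethyl member a saturated carbon stands between C2 and the cyano group.

What might this one change do? The forecaster pictured C5 donating electrons into the empty orbital of the alkyne. The forecaster reasoned that the barrier would depend chiefly on the height of that orbital. The cyanomethyl group was expected to withdraw electrons only inductively through its saturated carbon and offer no conjugation. The pentafluorophenyl ring should lower the orbital through its five fluorines and its conjugation with the triple bond. The forecaster judged that the ortho fluorines near C2 and the loss of ground-state conjugation would weigh less than this orbital benefit. The forecaster concluded that the pentafluorophenyl member would have the lower barrier and guessed a size for the gap.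

Unless the sentence names something else, read every energy as electronic energy at ωB97M-V/def2-TZVP on geometries from B3LYP-D3(BJ)/def2-SVP in the gas phase and every barrier as measured from the complex of the two partners. The blind forecast that the pentafluorophenyl member would have the lower barrier holds: the barrier in electronic energy above the complex of the two partners at ωB97M-V/def2-TZVP//B3LYP-D3(BJ)/def2-SVP in the gas phase for the cyanomethyl member, 13.3 kcal/mol, is higher than that for the pentafluorophenyl member, 11.0 kcal/mol. As for the size, the blind forecast of 2.5 kcal/mol for the gap by which the pentafluorophenyl member would lie below the other, both barriers taken in electronic energy above the complex of the two partners at ωB97M-V/def2-TZVP//B3LYP-D3(BJ)/def2-SVP in the gas phase, came out 0.2 kcal/mol too large, which counts as a hit. Read from one member to the other, the barrier in electronic energy above the complex of the two partners at ωB97M-V/def2-TZVP//B3LYP-D3(BJ)/def2-SVP in the gas phase of the cyanomethyl member lies 2.3 kcal/mol above that of the pentafluorophenyl member. How much of this hangs on the energy method? One answer is a 9.7 kcal/mol barrier in electronic energy above the complex of the two partners at B3LYP-D3(BJ)/def2-SVP in the gas phase for the pentafluorophenyl member. Beside it stands a 12.1 kcal/mol barrier in electronic energy above the complex of the two partners at B3LYP-D3(BJ)/def2-SVP in the gas phase for the cyanomethyl member.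

Now the transition states. The changed group sits on C2. The bond to ask about next is C5-C2. How long is it in each member? C5-C2 at the transition state of the cyanomethyl member, 2.53 Å, is shorter than that bond at the transition state of the pentafluorophenyl member, 2.64 Å. What about the other new bond, at the methyl-bearing C3? C9-C3 at the transition state of the cyanomethyl member, 2.46 Å, is longer than that bond at the transition state of the pentafluorophenyl member, 2.34 Å. Within each member, how do the two distances compare? C9-C3 at the transition state of the pentafluorophenyl member, 2.34 Å, is shorter than C5-C2, 2.64 Å. C9-C3 at the transition state of the cyanomethyl member, 2.46 Å, is shorter than C5-C2, 2.53 Å.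

Two further quantities need a definition: charges are IAO charges and bond orders are Wiberg bond orders in the IAO basis, at B3LYP-D3(BJ)/def2-SVP. Does a length alone say how far a bond has come? For this pair, at the transition state of the cyanomethyl member, C5-C2 and C9-C3 are about equally far along. How far along the path do the two saddle points stand? The transition state is early in both members. Is there a difference in charge at the reacting atoms? The charge on C3 at the transition state of the cyanomethyl member, -0.04 e, is more negative than that at the transition state of the pentafluorophenyl member, -0.01 e. Two more atoms remain to be checked, C9 and C2. The two members are about the same in the charge on C9 and the charge on C2, all at the transition state. Where does each step end? The reaction energy in electronic energy between the minima at the two ends of the path at ωB97M-V/def2-TZVP//B3LYP-D3(BJ)/def2-SVP in the gas phase for the pentafluorophenyl member, -92.6 kcal/mol, and that for the cyanomethyl member, -92.1 kcal/mol, are about the same.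

Does the C5-C2 distance at the transition state go along with the barrier in this pair?

In this pair the lower barrier in electronic energy above the complex of the two partners at ωB97M-V/def2-TZVP//B3LYP-D3(BJ)/def2-SVP in the gas phase goes with the longer C5-C2 distance at the transition state.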